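`CS[c:7]1o[cH:3][cH:5][cH:1]1.c1coc(C[CH:4]=[O:9])c1`

Let us look at what sits on the reacting atoms: a methylthio group on C7, right beside the ring oxygen of a furan; a lone hydrogen on C3, on the other side of that oxygen; and on C4 a hydrogen, the oxygen O9 and a methylene that leads to a second furan ring. We write the whole thing on the board: `CS[c:7]1o[cH:3][cH:5][cH:1]1.c1coc(C[CH:4]=[O:9])c1>>CS[C@:7]12O[C@H:3]([CH:5]=[CH:1]1)[O:9][C@@H:4]2Cc1ccco1`. Two bonds form, C7-C4 and C3-O9. C4-O9 drops to a single bond, C7-C1 drops to a single bond, C5-C3 drops to a single bond, and C1-C5 rises to a double bond. The reacting atoms make a ring of six atoms at the transition state, which is endo. The step drawn here, read from left to right, is a hetero-Diels-Alder reaction of a diene with a heterodienophile.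

How hard should this be? The forecaster reasoned that an ordinary alkyl aldehyde would be a weak partner. It reasoned that the furan ring would have to give up much of its conjugation to reach the transition state. The forecaster expected a barrier above that of a furan meeting an activated alkene. For the far end, the forecaster reasoned that two new sigma bonds would pay back a strong carbonyl pi bond and the conjugation of the ring. It expected the product to lie below the separated molecules.

Now we need a convention for our energies. The setting, unless another is named: electronic energy, ωB97M-V/def2-TZVP//B3LYP-D3(BJ)/def2-SVP, the gas phase, with a barrier measured from the separated molecules. We start from the saddle point itself, where the calculation finds a 21.6 kcal/mol barrier at ωB97M-V/def2-TZVP//B3LYP-D3(BJ)/def2-SVP in the gas phase, in electronic energy, above the separated molecules. On the height of that climb, the blind forecast of 27.0 kcal/mol for the barrier in electronic energy above the separated molecules at ωB97M-V/def2-TZVP//B3LYP-D3(BJ)/def2-SVP in the gas phase proved 5.4 kcal/mol too high.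

The same saddle point carries other numbers. Our next line holds a 23.6 kcal/mol barrier at ωB97M-V/def2-TZVP//B3LYP-D3(BJ)/def2-SVP in the gas phase, in electronic energy with zero-point energy, above the separated molecules. Beneath it we write a 22.5 kcal/mol barrier at ωB97M-V/def2-TZVP//B3LYP-D3(BJ)/def2-SVP in the gas phase, in enthalpy, above the separated molecules. Then comes a 38.7 kcal/mol barrier at ωB97M-V/def2-TZVP//B3LYP-D3(BJ)/def2-SVP in the gas phase, in free energy (low modes after Grimme, 1 atm), above the separated molecules. The standard state of a free energy for dissolved species is the reference concentration at which that free energy is quoted, in place of a reference pressure of gas. On that footing we have a 36.8 kcal/mol barrier at ωB97M-V/def2-TZVP//B3LYP-D3(BJ)/def2-SVP in the gas phase, in free energy (low modes after Grimme, 1 M), above the separated molecules.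

Now we keep the geometries and change the method: the barrier in electronic energy above the separated molecules in the gas phase, always with the saddle point and the minima on both sides as optimised at B3LYP-D3(BJ)/def2-SVP, comes to 20.0 kcal/mol at B3LYP-D3(BJ)/def2-SVP, 19.2 kcal/mol at M06-2X/6-31G(d), 16.5 kcal/mol at PBE0-D3(BJ)/def2-SVP, 22.8 kcal/mol at ωB97X-D/6-311+G(d,p) and 21.6 kcal/mol at ωB97M-V/def2-TZVP.

Continuum solvent comes last. To begin with, the barrier, counted from the separated molecules, rises by 1.2 kcal/mol on the way from the gas phase into the SMD (solvation model based on density) continuum model of toluene, at B3LYP-D3(BJ)/def2-SVP, in electronic energy. We go on to a second solvent, where the barrier, counted from the separated molecules, rises by 1.4 kcal/mol on the way from the gas phase into the SMD (solvation model based on density) continuum model of acetonitrile, at B3LYP-D3(BJ)/def2-SVP, in electronic energy.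

Where does the step lead? The step has a reaction energy of -1.1 kcal/mol at ωB97M-V/def2-TZVP//B3LYP-D3(BJ)/def2-SVP in the gas phase, in electronic energy, between the separate, relaxed molecules of the two sides. The blind forecast of -3.0 kcal/mol for the reaction energy in electronic energy between the separate, relaxed molecules of the two sides at ωB97M-V/def2-TZVP//B3LYP-D3(BJ)/def2-SVP in the gas phase proved 1.9 kcal/mol too low, which counts as a hit. The path has a reaction energy of 5.0 kcal/mol at ωB97M-V/def2-TZVP//B3LYP-D3(BJ)/def2-SVP in the gas phase, in electronic energy, between the minima at the two ends of the path.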